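The question: how does `CS(=O)(=O)[N:2]=[N+:9]=[N-:3]` add across the carbon-carbon double bond of `CC(=O)N[CH:7]=[CH2:4]`, and what distinguishes the two possible transition states?

The bonds change in a ring of five atoms: N2, N9 and N3 of the azide chain with C4 and C7 of the vinyl group. N2 carries the methylsulfonyl group, N9 is the middle nitrogen with a formal positive charge, and N3 is the terminal nitrogen with a formal negative charge. C7 carries the acetylamino group and C4 is the methylene end.

Each end of the azide chain can meet each end of the double bond, and that gives a fork with two branches. On the substituted carbon at terminal nitrogen path, N2-C4 and N3-C7 form, and the ring closes to `CC(=O)N[C@@H:7]1[CH2:4][N:2](S(C)(=O)=O)[N:9]=[N:3]1`. In this product C7 stands next to N3, and N2 is bonded to the methylene carbon. On the substituted carbon at substituted nitrogen path, N2-C7 and N3-C4 form, and the ring closes to `CC(=O)N[C@H:7]1[CH2:4][N:3]=[N:9][N:2]1S(C)(=O)=O`. In this product C7 and N2 are neighbours, and the two substituents stand on adjacent ring atoms. C4-C7 drops to a single bond on both paths, and so does N2-N9. Both products are drawn with no formal charges.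

The two paths share their starting molecules and differ in which nitrogen meets which carbon. By bond order is meant the Wiberg bond order in the IAO basis, by charge the IAO charge, at B3LYP-D3(BJ)/def2-SVP. Three questions are open. How far has each new bond come at each transition state? How high is each barrier? How do the charges on the ring atoms compare between the two transition states?

Take the substituted carbon at terminal nitrogen path. Its saddle point has lengths of 2.09 Å for N2-C4 and 2.23 Å for N3-C7 at the transition state of the substituted carbon at terminal nitrogen path. Which of these two bonds has come further? At the transition state of the substituted carbon at terminal nitrogen path, N2-C4 and N3-C7 are about equally far along.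

Now the substituted carbon at substituted nitrogen path, where the pairing of the atoms is swapped. The optimised structure there shows lengths of 2.30 Å for N2-C7 and 2.06 Å for N3-C4 at the transition state of the substituted carbon at substituted nitrogen path. Asked of this pair of bonds, the calculation finds that N3-C4 is further along than N2-C7 at the transition state of the substituted carbon at substituted nitrogen path. Where do these saddle points stand between the starting molecules and the products? The transition state is early in both paths.

Energies come next, and energies are given in electronic energy at ωB97M-V/def2-TZVP//B3LYP-D3(BJ)/def2-SVP in the gas phase and a barrier is counted from the separated molecules, unless something else is named. How do the two products compare? The reaction energy in electronic energy between the separate, relaxed molecules of the two sides at ωB97M-V/def2-TZVP//B3LYP-D3(BJ)/def2-SVP in the gas phase on the substituted carbon at substituted nitrogen path, -29.3 kcal/mol, and that on the substituted carbon at terminal nitrogen path, -29.1 kcal/mol, are about the same. How high are the barriers? From the substituted carbon at substituted nitrogen path to the substituted carbon at terminal nitrogen path the barrier in electronic energy above the separated molecules at ωB97M-V/def2-TZVP//B3LYP-D3(BJ)/def2-SVP in the gas phase goes up by 4.2 kcal/mol, from 17.1 kcal/mol to 21.3 kcal/mol. The substituted carbon at substituted nitrogen path is favoured over the substituted carbon at terminal nitrogen path, of the paths computed. The method behind the geometries gives its own pair of barriers: the barrier in electronic energy above the separated molecules at B3LYP-D3(BJ)/def2-SVP in the gas phase on the substituted carbon at terminal nitrogen path, 13.0 kcal/mol, is higher than that on the substituted carbon at substituted nitrogen path, 8.5 kcal/mol.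

Back at the saddle points, the ring atoms can be set side by side. The two carbons show C7 with a charge of 0.02 e at the transition state of the substituted carbon at substituted nitrogen path and C4 with a charge of -0.30 e. Their counterparts are C7 with a charge of -0.06 e at the transition state of the substituted carbon at terminal nitrogen path and C4 with a charge of -0.24 e. The nitrogen with the methylsulfonyl group comes next: the charge on N2 at the transition state of the substituted carbon at substituted nitrogen path, -0.50 e, is more negative than that at the transition state of the substituted carbon at terminal nitrogen path, -0.43 e. At the terminal nitrogen, the charge on N3 at the transition state of the substituted carbon at substituted nitrogen path, -0.11 e, is more positive than that at the transition state of the substituted carbon at terminal nitrogen path, -0.17 e.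

Does the barrier go along with the charge on N3 in this pair?

In this pair the lower barrier in electronic energy above the separated molecules at ωB97M-V/def2-TZVP//B3LYP-D3(BJ)/def2-SVP in the gas phase goes with the less negative charge on N3 at the transition state.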